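`c1coc(C/[C:8](=[O+:4]/[O-:9])[CH2:7]c2ncco2)n1`

Two methylene groups flank the carbon C8 of the carbonyl oxide, and each carries an oxazole ring, a five-membered ring with one nitrogen and one oxygen, through the ring carbon that lies between these two heteroatoms. The step as drawn is `c1coc(C/[C:8](=[O+:4]/[O-:9])[CH2:7]c2ncco2)n1>>c1coc(C/[C:8]([O:4][OH:9])=[CH:7]/c2ncco2)n1`. The step drawn here, read from left to right, is a 1,4-shift of a hydrogen from the syn alkyl group of a carbonyl oxide to its end oxygen. In the reactant, C8 is double-bonded to O4, which bears the formal positive charge and is joined to the terminal O9, which bears the formal negative charge. C7, one of the two methylene carbons, bears H7, a second hydrogen and its oxazole ring. The hydrogen H7 changes partner across the chain C7, C8, O4, O9: H7-C7 breaks and H7-O9 forms. In the same step C7-C8 rises to a double bond and C8-O4 drops to a single bond. The product is a neutral hydroperoxide: O9 now bears the former H7, both formal charges are gone, and C7 bears one hydrogen and its oxazole ring beside the new double bond to C8. Counted from the reactant at its lowest located minimum: electronic energies, gas phase, geometries from B3LYP-D3(BJ)/def2-SVP throughout. 21.4 kcal/mol at M06-2X/def2-TZVP, 20.4 kcal/mol at ωB97M-V/def2-TZVP: this step's barrier moves by -1.0 kcal/mol between the two. Of its class 52 steps are computed alike: for them that move has a median of -1.0 kcal/mol, and eight of ten lie between -1.2 kcal/mol and -0.7 kcal/mol: this step lies inside that span. What carries over to a next step computed alike is the barrier at M06-2X/def2-TZVP plus the class's median, with an allowance of 0.3 kcal/mol, as an estimate of the barrier at ωB97M-V/def2-TZVP: of the steps counted, eight of ten or more bear that out. Two distances for this step: 1.0 kcal/mol between its barriers at M06-2X/def2-TZVP and at ωB97M-V/def2-TZVP as they stand, 0.0 kcal/mol once the median is added (20.4 kcal/mol): the latter is within the allowance. This step belongs to the 52 steps counted.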